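For the step `c1ccc([N-:4][N+:7]#[CH:8])cc1.C[C:5](CO)=[CH2:9]>>C[C@:5]1(CO)[N:4](c2ccccc2)[N:7]=[CH:8][CH2:9]1`, what are the barrier, the lengths of the two forming bonds at the transition state and the position of that transition state on the path?

The forecaster reasoned that C5 would be the harder end to close because a methyl and a hydroxymethyl group would make it a quaternary stereocentre. The step drawn here, read from left to right, is a 1,3-dipolar cycloaddition of a nitrile imine to an alkene. Partner A is `[CH:8]#[N+:7][N-:4]c1ccccc1`, which bears N4, N7 and C8, and partner B is `[CH2:9]=[C:5](C)CO`, which bears C5 and C9. As drawn, the phenyl group stands on N4, C5 carries the methyl and hydroxymethyl groups, and C9 carries two hydrogens. C8-C9 forms and N4-C5 forms in the same step, and C9-C5 drops to a single bond. The new ring has five members: N4, N7, C8, C9 and C5. The product shows a double bond between N7 and C8.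

The forecaster expected N4-C5 to lag well behind C8-C9 at the transition state. It reasoned that C8-C9 should already be fairly advanced while N4-C5 should still be long. The forecaster judged the alkene to be neither strongly electron-poor nor electron-rich. It thought the phenyl group on N4 would delocalize charge and leave the approach open. It reasoned that a reactive dipole meeting such an alkene would be moderately activated. The forecaster reasoned that counting from the complex would leave part of the entropy already paid. It expected the long forming bonds and intact pi systems to mark the transition state as early.

Concerning the path, the path has a single stage. The measure for the two new bonds is the finished ring, with a C8-C9 distance of 1.50 Å at the product end of the path and an N4-C5 distance of 1.50 Å. The optimised structure of the saddle region has a C8-C9 distance of 2.25 Å at the transition state. The forecast of 2.20 Å for C8-C9 is 0.05 Å shorter than the calculated value and counts as a hit. The partner bond in the same structure comes out with an N4-C5 distance of 2.71 Å. The forecast of 2.55 Å for N4-C5 is 0.16 Å shorter than the calculated value.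

How far have the two forming bonds come? The charges are IAO charges and the bond orders are of Wiberg's kind, in the IAO basis, at B3LYP-D3(BJ)/def2-SVP. The calculation assigns a C8-C9 bond order of 0.28 at the transition state and an N4-C5 bond order of 0.13. The bonds already present in the partners stand at a C8-N7 bond order of 2.15, a C9-C5 bond order of 1.65 and an N7-N4 bond order of 1.38. C8-C9 has covered 27% of the way to its product bond order, and N4-C5 has covered 14% of the way to its product bond order. The two forming bonds have made 20% of their change in bond order on average. The blind forecast that the transition state would be early holds: the saddle point is early.

The energies remain, and the level is ωB97M-V/def2-TZVP//B3LYP-D3(BJ)/def2-SVP in the gas phase, the energies are given in free energy (harmonic, 1 atm) and a barrier is counted from the complex of the two partners, unless something else is named. The step as drawn carries a reaction energy of -51.9 kcal/mol at ωB97M-V/def2-TZVP//B3LYP-D3(BJ)/def2-SVP in the gas phase, in free energy (harmonic, 1 atm), between the minima at the two ends of the path. How high is the barrier? With the saddle point and the minima on both sides kept as optimised at B3LYP-D3(BJ)/def2-SVP, the barrier in free energy (harmonic, 1 atm) above the complex of the two partners in the gas phase comes to 9.7 kcal/mol at B3LYP-D3(BJ)/def2-SVP, 10.8 kcal/mol at B3LYP/6-31G(d), 12.2 kcal/mol at M06-2X/6-311+G(d,p), 9.9 kcal/mol at PBE0-D3(BJ)/def2-TZVP and 13.0 kcal/mol at ωB97M-V/def2-TZVP. The blind forecast of 16.5 kcal/mol for the barrier in free energy (harmonic, 1 atm) above the complex of the two partners at ωB97M-V/def2-TZVP//B3LYP-D3(BJ)/def2-SVP in the gas phase lies 3.5 kcal/mol over the calculated value.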